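On seeing `C[C:9]#[N+:5][O-:6].CC(=O)[C:3]#[CH:7]>>CC(=O)[c:3]1[c:9](C)[n:5][o:6][cH:7]1` the forecaster thought of the acetyl group, which it expected to draw electrons out of the alkyne and to lower the alkyne's frontier orbitals. As drawn, from left to right, this step is a 1,3-dipolar cycloaddition of a nitrile oxide to an alkyne. Partner A is `C[C:9]#[N+:5][O-:6]`, which bears N5, O6 and C9, and partner B is `[CH:7]#[C:3]C(C)=O`, which bears C3 and C7. Two bonds form, C9-C3 and O6-C7, and the product `CC(=O)[c:3]1[cH:7][o:6][n:5][c:9]1C` is a ring of five atoms in which C3 carries the acetyl group, C9 carries the methyl group and C7 keeps its hydrogen. The ring runs from C3 to C9, N5, O6 and C7, and back to C3.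

The forecaster reasoned that the filled orbital of partner A would lead the interaction. The forecaster mistakenly judged that the largest orbital coefficients would pair C9 with C7 and not with C3; in that interaction they pair O6 with C7, as drawn. From that mistaken premise, the forecaster reasoned that the drawn connection would have to rely on the other orbital pairing. The forecaster concluded that the barrier should stand somewhat above that of an ideally matched case. For the geometry, the forecaster expected C9-C3 to run ahead of O6-C7 because it mistook C9 for the more nucleophilic end, which in a nitrile oxide is the oxygen. On the forecaster's view, the C9-C3 contact should then be the shorter of the two at the transition state. The forecaster reasoned that closing the ring would release a large amount of energy. The forecaster concluded that the transition state would be early.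

Turning to the calculation, here the level is ωB97M-V/def2-TZVP//B3LYP-D3(BJ)/def2-SVP in the gas phase, energies are told in electronic energy and a barrier is measured from the complex of the two partners, save where something else is named. By bond order is meant the Wiberg bond order in the IAO basis, by charge the IAO charge, at B3LYP-D3(BJ)/def2-SVP.

The optimised saddle point has C9-C3 at 2.28 Å at the transition state; the forecast of 2.20 Å for C9-C3 came out 0.08 Å too short, which counts as a hit. Across the ring of reacting atoms, the other contact appears as O6-C7 at 2.19 Å. The forecast of 2.50 Å for O6-C7 came out 0.31 Å too long. The guess that C9-C3 would be the shorter contact did not hold. The two new bonds then appear as C9-C3 at 1.44 Å at the product end of the path and O6-C7 at 1.33 Å.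

How far have the bonds come at the saddle point? The two contacts carry a bond order of 0.23 for C9-C3 at the transition state and a bond order of 0.25 for O6-C7. Elsewhere in the ring of reacting atoms, the same structure has a bond order of 1.39 for N5-O6, a bond order of 2.17 for C9-N5 and a bond order of 2.54 for C3-C7. Along the path the bonds change in one stage. On average the two forming bonds stand at 20% of their change in bond order at the transition state, with a synchronicity of 0.99 at the transition state. The blind forecast that the transition state would be early holds: the transition state is early.

Among the frontier orbitals, partner A offers the HOMO of partner A at -6.8 eV at B3LYP-D3(BJ)/def2-SVP and partner B offers the LUMO of partner B at -1.8 eV at B3LYP-D3(BJ)/def2-SVP. Across the reverse pairing stand the HOMO of partner B at -7.4 eV at B3LYP-D3(BJ)/def2-SVP and the LUMO of partner A at 0.8 eV at B3LYP-D3(BJ)/def2-SVP. The gap from the HOMO of partner B to the LUMO of partner A at B3LYP-D3(BJ)/def2-SVP, 8.2 eV, is larger than the gap from the HOMO of partner A to the LUMO of partner B at B3LYP-D3(BJ)/def2-SVP, 5.1 eV. In the charges of the whole molecules, partner A has given up 0.07 e of charge at the transition state, and partner B has taken up 0.07 e of charge at the transition state.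

What does it cost to bring the two molecules into this geometry? The electronic distortion energy of partner B at B3LYP-D3(BJ)/def2-SVP in the gas phase, 6.7 kcal/mol, is smaller than that of partner A, 16.5 kcal/mol. Over the whole step the calculation gives a reaction energy of -81.6 kcal/mol between the minima at the two ends of the path, in electronic energy at ωB97M-V/def2-TZVP//B3LYP-D3(BJ)/def2-SVP in the gas phase.

How high does the saddle point stand above the complex? One set of structures, the saddle point and the minima on both sides as optimised at B3LYP-D3(BJ)/def2-SVP, gives a barrier in electronic energy above the complex of the two partners in the gas phase of 15.9 kcal/mol at B3LYP-D3(BJ)/def2-SVP, 16.8 kcal/mol at B3LYP/6-31G(d), 15.2 kcal/mol at PBE0-D3(BJ)/def2-SVP, 19.1 kcal/mol at ωB97X-D/def2-TZVP and 17.3 kcal/mol at ωB97M-V/def2-TZVP. The blind forecast of 14.0 kcal/mol for the barrier in electronic energy above the complex of the two partners at ωB97M-V/def2-TZVP//B3LYP-D3(BJ)/def2-SVP in the gas phase came out 3.3 kcal/mol too low.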